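`N#CC[N:8]=[N+:5]=[N-:9].CO[CH:1]=[CH2:7]`

Which bonds have to be made, and which broken, when N8 joins C7 and N9 joins C1 in `N#CC[N:8]=[N+:5]=[N-:9].CO[CH:1]=[CH2:7]>>CO[C@@H:1]1[N:9]=[N:5][N:8](CC#N)[CH2:7]1`? As drawn, from left to right, this step is a 1,3-dipolar cycloaddition of an azide to an alkene. Take the azide on the left, `N#CC[N:8]=[N+:5]=[N-:9]`: you have a chain of three nitrogens, N8, N5 and N9, with the positive formal charge on N5 and the negative one on N9, and N8 carries a methylene group that bears the cyano group. Its partner, `[CH2:7]=[CH:1]OC`, is an alkene with C1 and C7 joined by the double bond; C1 carries a methoxy group and one hydrogen, and C7 is a methylene end. What do you get on the right? The product, `CO[C@H:1]1[CH2:7][N:8](CC#N)[N:5]=[N:9]1`, is one molecule with a ring of five atoms: C1, N9, N5, N8, C7. Two bonds form: N8-C7 and N9-C1. Does anything come apart? No bond breaks outright: N8-N5 drops to a single bond, and C7-C1 drops to a single bond. And the formal charges? The product has none, and N5 and N9 are joined by the double bond drawn in the ring. N8 now has three single bonds, to N5, to C7 and to the methylene group of the side chain. C1 now holds hydrogen, the methoxy oxygen, N9 and C7, and it is drawn with one defined configuration. The geometries come from B3LYP-D3(BJ)/def2-SVP and stay the same at both levels; electronic energies in the gas phase are used throughout; a reaction energy is the difference between the separate, relaxed molecules of the two sides. This step's reaction energy reads -28.3 kcal/mol at B3LYP-D3(BJ)/def2-SVP and -31.4 kcal/mol at ωB97M-V/def2-TZVP; that is a shift of -3.1 kcal/mol. Within the class, over 636 counted steps, shifts run from -3.9 kcal/mol to -1.6 kcal/mol in eight cases of ten, with a median of -2.8 kcal/mol; among those counted, this step lies inside that span. For a further step of this class, take 2.8 kcal/mol off its reaction energy at B3LYP-D3(BJ)/def2-SVP to estimate the one at ωB97M-V/def2-TZVP; the margin is 1.2 kcal/mol, that span's farthest reach from its median; the margin tells how well the one level can stand in for the other in this class, not how accurate either is. Worked on this step, -28.3 kcal/mol less 2.8 kcal/mol makes -31.1 kcal/mol; at ωB97M-V/def2-TZVP the calculation gives -31.4 kcal/mol; the difference, 0.3 kcal/mol, is inside the margin.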